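Groups first, on the left side of `COC(=O)[C:2]1=[C:10](C(=O)OC)[N:6](C)[C:9](=[O:3])[C:1]1=[O:7]>>COC(=O)[C:2](/[C:10](C(=O)OC)=[N:6]/C)=[C:1]=[O:7].[C-:9]#[O+:3]`: C2 and C10 each carry a methyl ester group, N6 carries a methyl group, and C1 and C9 are ring carbonyl carbons, with O7 on C1 and O3 on C9. As drawn, from left to right, this step is a loss of carbon monoxide from a pyrrole-2,3-dione to an imidoylketene. The reactant is a five-membered ring, running C1, C2, C10, N6, C9 and back to C1, and its one carbon-carbon double bond is C2-C10. C9 is the atom to watch: it has N6 on one side, C1 on the other, and O3 as its third neighbour. In the ring, N6 has three bonded neighbours, C9, C10 and its methyl carbon, and C1 has three as well, C2, C9 and O7. C10 stands next to N6 and C2 next to C1, and these are the two carbons that bear the ester groups. Two bonds break, N6-C9 and C9-C1, both at C9. That takes C9 out of the ring with O3 attached, as the second product, where the drawing has a triple bond between C9 and O3, a formal minus on C9 and a formal plus on O3. What remains is an open chain. N6-C10 rises to a double bond, and N6 now bears C10 and its methyl group. C2-C10 drops to a single bond. C1-C2 rises to a double bond, and C1, bonded to C2 and O7 alone, is the ketene carbon. The two barriers told here count from the reactant at its lowest located minimum; in this class one molecule passes through the saddle point; all at B3LYP-D3(BJ)/def2-SVP, geometries and harmonic frequencies too, as an ideal gas at 298.15 K and 1 atm. The Gibbs free energy of activation is the electronic barrier plus the changes in zero-point energy and thermal enthalpy, plus the entropy term, which is minus the temperature times the change in entropy. A correction of -4.6 kcal/mol leads from this step's barrier of 42.5 kcal/mol in electronic energy to 37.9 kcal/mol in free energy. By itself the entropy term is -2.0 kcal/mol: on one molecule's way to the saddle point, translation and nearly all rotation stay as they were. Over 220 counted steps of the class: a median correction of -4.9 kcal/mol, -5.5 kcal/mol to -4.2 kcal/mol for four in five; this step's correction lies inside that range. To estimate a further step of this class, take 4.9 kcal/mol off its electronic barrier and expect to be within 0.7 kcal/mol, as for at least four in five counted steps. The rule's answer for this step is 37.6 kcal/mol, the calculated barrier 37.9 kcal/mol; they part by 0.3 kcal/mol: inside the margin.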